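`c1ccc(C/[N:8]=[CH:7]/[CH:1]=[CH:4]\[O:9][SiH3:5])cc1`

N8-Si5 has to be made and O9-Si5 has to be broken in this reaction: `c1ccc(C/[N:8]=[CH:7]/[CH:1]=[CH:4]\[O:9][SiH3:5])cc1>>c1ccc(C[N:8]([SiH3:5])/[CH:7]=[CH:1]\[CH:4]=[O:9])cc1`.

The step drawn here, read from left to right, is a 1,5-shift of a silyl group from oxygen to nitrogen.

What is the molecule on the left? `[SiH3:5][O:9]/[CH:4]=[CH:1]\[CH:7]=[N:8]\Cc1ccccc1` is a silyl enol ether and an imine in one open chain. Its oxygen O9 is bonded to C4 and to Si5. Its nitrogen N8 is double-bonded to C7 and carries a benzyl group through the methylene carbon.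

What is the molecule on the right? `[O:9]=[CH:4]/[CH:1]=[CH:7]\[N:8]([SiH3:5])Cc1ccccc1` is an aldehyde and a silyl enamine in one open chain. Its oxygen O9 is the carbonyl oxygen on C4, bonded to carbon alone. Its nitrogen N8 now has three neighbours: Si5, C7 and the methylene carbon of the benzyl group.

What does the silicon carry? Si5 bears three hydrogens, and its fourth bond goes to the oxygen on the left and to the nitrogen on the right.

What happens along the chain between N8 and O9? N8-C7 drops to a single bond. C7-C1 rises to a double bond. C1-C4 drops to a single bond. C4-O9 rises to a double bond. Each of C7, C1 and C4 carries one hydrogen.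

The energies are electronic, in the gas phase; a reaction energy is the difference between the reactant and the product, each at its lowest located minimum; the geometries come from B3LYP-D3(BJ)/def2-SVP and stay the same at both levels. The reaction energy of this step is -2.1 kcal/mol at B3LYP-D3(BJ)/def2-SVP, -1.1 kcal/mol at B3LYP-D3(BJ)/def2-TZVP; that is a shift of +1.0 kcal/mol. Within the class, over 38 counted steps, shifts run from +1.1 kcal/mol to +2.2 kcal/mol in eight cases of ten, with a median of +1.5 kcal/mol; not among those counted, this step lies under that span. On a further step of the class, the reaction energy at B3LYP-D3(BJ)/def2-TZVP is estimated as the one at B3LYP-D3(BJ)/def2-SVP plus 1.5 kcal/mol; 0.7 kcal/mol is the margin, that span's farthest reach from its median; that margin is on the change of level alone. Worked on this step, -2.1 kcal/mol plus 1.5 kcal/mol makes -0.6 kcal/mol; at B3LYP-D3(BJ)/def2-TZVP the calculation gives -1.1 kcal/mol, a gap of 0.5 kcal/mol, inside the margin; without the median shift the two values lie 1.0 kcal/mol apart; since the margin is the span's longer side, a step beyond the end nearer the median can still lie inside it.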